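Which bonds have to be made and broken here? Read them off by their atom labels in the reaction as drawn: `C[C:8]([CH3:3])=[C:5](C)[N-:6][N+:7]#[C:4]c1ccc(Cl)cc1>>C[C:8](=[CH2:3])/[C:5](C)=[N:6]\[N:7]=[CH:4]\c1ccc(Cl)cc1`. As drawn, from left to right, this step is a [1,6] shift of hydrogen from a methyl group, cis to the dipole on the far carbon of the vinyl group, to the nitrile carbon of an N-vinyl nitrile imine, giving an azine. This shift is one of two rival steps of this nitrile imine, and this calculation does not show it to beat the other, ring closure to a 4H-pyrazole.

You can now name them: H3-C4 forms and H3-C3 breaks, and H3 passes from C3 to C4. What is the molecule on the left? It is an open chain built around a nitrile imine unit. C4 is triple-bonded to N7, N7 carries a formal positive charge, and N6, singly bonded to N7, carries a formal negative charge. What sits at C4? A benzene ring with chlorine para to C4, and C4 bears no hydrogen on this side. N6 is bonded to C5, which bears a methyl group and is double-bonded to C8. C8 carries two methyl groups, and one of them is C3, with H3 among its three hydrogens.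

And the molecule on the right? It is an azine with no formal charges, and its chain runs from C3 through C8, C5, N6 and N7 to C4. C4 now bears the former H3 beside the ring. Which other bonds differ as drawn? N7-C4 goes from triple to double. C5-N6 rises to a double bond. C8-C5 drops to a single bond. C3-C8 rises to a double bond. C3, with two hydrogens left, is a methylene end.

By reaction energy is meant the difference between the reactant and the product, each at its lowest located minimum; all energies are electronic energies in the gas phase; the two levels differ in how the energy is computed, not in the structures: the geometries are those of B3LYP-D3(BJ)/def2-SVP. For this step the calculation gives a reaction energy of -25.0 kcal/mol at M06-2X/def2-TZVP and of -30.1 kcal/mol at ωB97M-V/def2-TZVP; that is a shift of -5.1 kcal/mol. Over 99 counted steps of this class, the median shift is -3.7 kcal/mol and eight of ten fall between -5.1 kcal/mol and -2.9 kcal/mol; among those counted, this step lies at the lower end of that span. For a further step in this class, take 3.7 kcal/mol off its reaction energy at M06-2X/def2-TZVP to estimate the one at ωB97M-V/def2-TZVP, allowing 1.4 kcal/mol (how far that span reaches from its median); the margin tells how well the one level can stand in for the other in this class, not how accurate either is. Applied to this step, the rule turns -25.0 kcal/mol into -28.7 kcal/mol (less 3.7 kcal/mol); at ωB97M-V/def2-TZVP the calculation gives -30.1 kcal/mol; the difference, 1.4 kcal/mol, is inside the margin; without the median shift the two values lie 5.1 kcal/mol apart.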